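The 4-pyridyl member is `c1cc([C@@H:7]2[CH:8]=[CH:1][CH2:4][N:2]=[N:6]2)ccn1>>c1cc(/[CH:7]=[CH:8]/[CH:1]=[CH2:4])ccn1.[N:6]#[N:2]`, and the methyl member is `C[C@H:7]1[CH:8]=[CH:1][CH2:4][N:2]=[N:6]1>>C/[CH:7]=[CH:8]/[CH:1]=[CH2:4].[N:2]#[N:6]`. Read from left to right, both reactions drawn here are of one class: each is a retro-Diels-Alder loss of dinitrogen from a 3,6-dihydropyridazine to a diene.

Both the 4-pyridyl member and the methyl member start from a six-membered ring of four carbon atoms and two adjacent nitrogen atoms, and each ring holds two double bonds. Around the ring the atoms run C7, C8, C1, C4, N2, N6 and back to C7; one double bond joins C8 and C1, the other N2 and N6. C4 is a methylene carbon, and C7 carries one hydrogen and the one substituent of the ring. In both members the same two ring bonds break, C7-N6 and C4-N2, and no bond forms between atoms that were unconnected. N2-N6 becomes the triple bond of dinitrogen, which departs as a separate molecule. C7-C8 rises to a double bond, C1-C4 rises to a double bond, and C8-C1 drops to a single bond. The one group that differs stands on C7, one of the two carbon atoms whose bond to nitrogen breaks: the 4-pyridyl member has a pyridine ring there, joined through the carbon opposite its ring nitrogen, and the methyl member has a methyl group. The organic product in each case is an open-chain diene, with C4 as its unsubstituted methylene end, the group still on C7 at the other end, and a trans C7-C8 double bond.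

The level B3LYP-D3(BJ)/def2-SVP and the gas phase apply to every barrier here; both members' barriers are counted from the reactant at its lowest located minimum; no structure is optimised anew for the other kind of energy: geometries and harmonic frequencies are those of B3LYP-D3(BJ)/def2-SVP; no lower barrier is named where the two lie within 1.0 kcal/mol; a free energy here means 298.15 K and an ideal gas at 1 atm for every molecule. The 4-pyridyl member's barrier stands at 5.9 kcal/mol and the methyl member's at 8.4 kcal/mol in electronic energy; the gap is 2.5 kcal/mol, and the lower barrier is the 4-pyridyl member's. The 4-pyridyl member comes to a barrier of 4.8 kcal/mol in free energy, the methyl member to one of 6.5 kcal/mol: the two lie 1.7 kcal/mol apart, and the 4-pyridyl member has the lower barrier. Between electronic energy and free energy the two barriers move by -1.1 kcal/mol (the 4-pyridyl member) and -1.9 kcal/mol (the methyl member); the gap between the two, counted as the methyl member's barrier less the 4-pyridyl member's, changes from +2.5 kcal/mol to +1.7 kcal/mol, by 0.8 kcal/mol. With 315 pairs of 253 reactions of this class counted, barriers move by 1.8 kcal/mol in the median, gaps by 0.4 kcal/mol, each taken without its sign; in eight of ten pairs the gap moves by 0.7 kcal/mol at most; of the 144 pairs whose gap is called in electronic energy, the order in free energy is the same in 120, the reverse in none and too close to call in 24; the count takes in this pair too. With a further pair of the class in view, the gap in free energy is usually found within 0.7 kcal/mol of the gap in electronic energy; a single barrier is another matter: its median move, 1.8 kcal/mol, is at least twice the gap's, 0.4 kcal/mol; how true the harmonic treatment is lies outside these numbers. For this pair the gap's move is 0.8 kcal/mol: beyond the 0.7 kcal/mol that covers eight cases of ten; the pair's order holds: the 4-pyridyl member has the lower barrier in electronic energy and in free energy.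

How often such an estimate holds was counted on some computed cases of the class; for further cases it may hold less often.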